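Let us begin with what our forecaster could see: the structures on this board, the bonds that change, the level, the medium and what was asked, and of the calculation's numbers nothing at all. We keep the board in two columns, the forecast on the left and the calculation on the right. At the top goes the step as it was handed over: `C[S:6]Cc1cc(F)cc(F)c1.C[CH2:3][Br:8]>>C[S@@+:6](Cc1cc(F)cc(F)c1)[CH2:3]C.[Br-:8]`.

As drawn, from left to right, this step is a bimolecular alkylation of a sulfide by an alkyl halide to a sulfonium salt.

Partner A is `C[S:6]Cc1cc(F)cc(F)c1`, which bears S6, and partner B is `C[CH2:3][Br:8]`, which bears C3 and Br8.

We read the drawing before we reason about it. On the left, S6 carries two carbons, a methyl group and a benzyl group whose ring bears two fluorines. C3 is the methylene carbon of the ethyl group and is bonded to Br8. On the right, S6 carries three carbons and a formal positive charge, and Br8 stands alone as bromide with a formal negative charge. Two neutral molecules go in, and a cation and an anion come out. The ring and its fluorines are the same on both sides, and C3 keeps its methyl group and its two hydrogens. S6-C3 forms and C3-Br8 breaks, and those two are the whole list of changing bonds.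

Now the left column. The forecaster judged sulfur to be a moderate nucleophile. The forecaster thought the fluorinated benzyl group would make the sulfur lone pair slightly less available and the barrier slightly greater. The methyl group bonded to C3 should put the barrier somewhat above that of a methylation. Bromide should be a good leaving group. The forecaster reasoned that the medium would stabilise the growing separation of charge. The forecaster inferred a figure for the barrier in enthalpy from these points. For the geometry, the forecaster pictured C3-Br8 stretched beyond its resting length and S6-C3 still long. The forecaster concluded that the two partial bonds would be extended to a similar degree and that the transition state would be central.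

We move to the right column. The path has a single stage, and the saddle point on it has a single imaginary frequency of 374i cm-1.

Take the carbon-bromine bond. On the board we write a C3-Br8 distance of 1.99 Å at the reactant end of the path and a C3-Br8 distance of 2.57 Å at the transition state. The forecast of 2.45 Å for C3-Br8 came out 0.12 Å too short, which counts as a hit.

The sulfur side comes next, where the calculation has an S6-C3 distance of 2.51 Å. The forecast of 2.35 Å for S6-C3 came out 0.16 Å too short. The other end of the path has an S6-C3 distance of 1.83 Å at the product end of the path. Three atoms span these two distances, and the optimised structure has an angle S6-C3-Br8 of 160° at the transition state.

Distances are one ruler, and bond orders are another. By bond order is meant the Wiberg bond order in the IAO basis, at B3LYP-D3(BJ)/ma-def2-SVP (with p functions on hydrogen). The saddle point carries an S6-C3 bond order of 0.38 at the transition state and a C3-Br8 bond order of 0.43. How far has each bond come? S6-C3 has covered 39% of the way to its product bond order, and C3-Br8 has covered 56% of the way to its product bond order. The two forming and breaking bonds have made 48% of their change in bond order on average. We can also watch the motion across the saddle point: of the stretching of the two forming and breaking bonds in the imaginary mode, S6-C3 makes up 55%, and of the stretching of the two forming and breaking bonds in the imaginary mode, C3-Br8 makes up 46%. So what does the transition state look like? The blind forecast that the transition state would be central holds: the transition state is central.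

That brings us to the heights. Barriers are counted from the complex of the two partners; unless something else is named they are given in enthalpy, in a conductor-like polarizable continuum model of acetonitrile, at ωB97M-V/def2-TZVP//B3LYP-D3(BJ)/ma-def2-SVP (with p functions on hydrogen); the geometries were optimised in that medium too.

Which pairing of frontier orbitals is on offer? The gap from the HOMO of partner A to the LUMO of partner B at B3LYP-D3(BJ)/ma-def2-SVP (with p functions on hydrogen), 5.8 eV, is smaller than the gap from the HOMO of partner B to the LUMO of partner A at B3LYP-D3(BJ)/ma-def2-SVP (with p functions on hydrogen), 6.7 eV.

What does each partner pay at the saddle point, and what comes back? The electronic distortion energy of partner A at B3LYP-D3(BJ)/ma-def2-SVP (with p functions on hydrogen) in a conductor-like polarizable continuum model of acetonitrile, 0.2 kcal/mol, is smaller than that of partner B, 22.4 kcal/mol. Against that stands an electronic interaction energy of -10.0 kcal/mol between the two distorted partners at the transition state at B3LYP-D3(BJ)/ma-def2-SVP (with p functions on hydrogen) in a conductor-like polarizable continuum model of acetonitrile.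

For the step as a whole, the computed figure is a reaction energy of -9.3 kcal/mol in enthalpy between the minima at the two ends of the path at ωB97M-V/def2-TZVP//B3LYP-D3(BJ)/ma-def2-SVP (with p functions on hydrogen) in a conductor-like polarizable continuum model of acetonitrile.

One height remains on the board, the climb from the complex. On the geometries optimised at B3LYP-D3(BJ)/ma-def2-SVP (with p functions on hydrogen), the saddle point's and those of the minima on both sides, the barrier in enthalpy above the complex of the two partners in a conductor-like polarizable continuum model of acetonitrile comes to 14.7 kcal/mol at B3LYP-D3(BJ)/ma-def2-SVP (with p functions on hydrogen), 20.0 kcal/mol at M06-2X/def2-TZVP, 17.4 kcal/mol at PBE0-D3(BJ)/def2-TZVP, 21.2 kcal/mol at ωB97X-D/def2-TZVP and 20.3 kcal/mol at ωB97M-V/def2-TZVP. The blind forecast of 22.0 kcal/mol for the barrier in enthalpy above the complex of the two partners at ωB97M-V/def2-TZVP//B3LYP-D3(BJ)/ma-def2-SVP (with p functions on hydrogen) in a conductor-like polarizable continuum model of acetonitrile came out 1.7 kcal/mol too high, which counts as a hit.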